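`CCC[C:8](=[O:3])[C:6]1=[C:2]([CH3:7])CCC1>>CCC/[C:8]([OH:3])=[C:6]1\CCC[C:2]1=[CH2:7]`

`CC(C)[C:8]([C:6]1=[C:2]([CH3:7])CCC1)=[O:3]>>CC(C)/[C:8](=[C:6]1\CCC[C:2]1=[CH2:7])[OH:3]`

As drawn, from left to right, either reaction is a [1,5] sigmatropic shift of hydrogen from a methyl group, cis to the carbonyl group, to the oxygen of an enone or enal, giving a dienol.

The single change between the two structures is the group on C8: the propyl member carries a propyl group there, joined through its end carbon, and the isopropyl member carries an isopropyl group, joined through its middle carbon. Everything else in the two drawings is the same. Each starting material is a ketone built on a five-membered carbon ring with one double bond in it. That ring double bond is C2-C6. C2 bears the methyl carbon C7, and C6 bears the carbonyl carbon C8, which is double-bonded to O3. In both reactions H7 passes from C7 to O3: the H7-C7 bond breaks and the H7-O3 bond forms. C7-C2 rises to a double bond, C6-C8 rises to a double bond, C2-C6 drops to a single bond and C8-O3 drops to a single bond. The changed group sits directly on C8, an end of both C6-C8 and C8-O3, and C8 is the neighbour of O3. Each product is a dienol, with a hydroxyl group on C8 and a methylene group at C2.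

A gap is called only where it is larger than 1.0 kcal/mol; for either member a barrier is the height above the reactant at its lowest located minimum; the geometries come from the gas phase for both media; the kind of energy and the level stay the same throughout: electronic energy, at B3LYP-D3(BJ)/def2-SVP.

In the gas phase, the propyl member has a barrier of 30.5 kcal/mol and the isopropyl member one of 29.2 kcal/mol: the isopropyl member has the lower barrier, by 1.3 kcal/mol.

In a conductor-like polarizable continuum model of acetonitrile the calculation gives 31.4 kcal/mol for the propyl member and 30.5 kcal/mol for the isopropyl member; the gap, 0.9 kcal/mol, is too close to call.

Going from the gas phase to the conductor-like model of acetonitrile, the barrier of the propyl member moves by +0.9 kcal/mol, that of the isopropyl member by +1.3 kcal/mol; the gap, the isopropyl member's barrier less the propyl member's, goes from -1.3 kcal/mol to -0.9 kcal/mol: a move of 0.4 kcal/mol.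

With 93 pairs of 86 reactions of this class counted, the same change of medium moves a barrier by 1.1 kcal/mol in the median and a pair's gap by 0.1 kcal/mol, sizes without sign; eight of ten gaps move by 0.4 kcal/mol or less; where the gap is called in the gas phase, in 36 pairs, the order holds in the conductor-like model of acetonitrile in 30, turns in none and is too close to call in 6; the count takes in this pair too.

Where a further pair of the class comes in, the gap in the gas phase stands for the gap in the conductor-like model of acetonitrile, give or take 0.4 kcal/mol in eight cases of ten; a single barrier is another matter: its median move, 1.1 kcal/mol, is at least twice the gap's, 0.1 kcal/mol; none of these numbers says how accurate the continuum model is.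

The gap of this pair moves by 0.4 kcal/mol, which lies within the 0.4 kcal/mol that covers eight cases of ten; the pair's order, called in the gas phase, comes too close to call in the conductor-like model of acetonitrile.

How often such an estimate holds was counted on some computed cases of the class; for further cases it may hold less often.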